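A: The forecaster saw the structures, the bonds that change, the level, the medium and what was asked, and it saw no number of the calculation. Here is the step in front of it: `C[C@]1(S(C)(=O)=O)C[C@H:5]2[CH:9]=[N:3][C@:6]1(C)[N:7]=[N:1]2>>C[C@]1(S(C)(=O)=O)C[CH:5]=[CH:9][N:3]=[C:6]1C.[N:1]#[N:7]`.

B: What do the structures themselves say?

A: As drawn, from left to right, this step is a retro-Diels-Alder loss of dinitrogen from the bicyclic adduct of an azine and an alkene. N7 and N1, joined by a double bond, bridge C5 and C6 across a six-membered ring. That ring also holds C9 and N3, joined by a double bond, and next to C6 a carbon bearing a methyl group and the methylsulfonyl group. C6 carries a methyl group of its own and is bonded to N3.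

B: And what has to change?

A: C6-N7 and N1-C5 break, and dinitrogen leaves. N7-N1 rises to a triple bond, C5-C9 and C6-N3 rise to double bonds, and C9-N3 drops to a single bond.

B: Where did the forecaster place the transition state along that change?

A: The forecaster expected a strongly exothermic step with very stable dinitrogen leaving, and it judged that the transition state should come early.

B: And the height of the barrier?

A: The forecaster reasoned that the bridged bicyclic frame and the quaternary substitution at C6 should lower it.

B: Did it treat the two breaking bonds alike?

A: The forecaster expected them to differ. It reasoned that a nitrogen-stabilized centre would be left on C6, so C6-N7 should stretch the more. It expected C5 to find help only from conjugation with the C9-N3 double bond, so N1-C5 should stay closer to its reactant length.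

B: Then to the calculation. What does the whole step come to?

A: What follows is enthalpy at ωB97M-V/def2-TZVP on geometries from B3LYP-D3(BJ)/def2-SVP in the gas phase wherever nothing else is named, with each barrier counted from the reactant at its lowest located minimum. For the whole step the calculation has a -40.0 kcal/mol reaction energy in enthalpy between the separate, relaxed molecules of the two sides at ωB97M-V/def2-TZVP//B3LYP-D3(BJ)/def2-SVP in the gas phase.

B: And the climb on the way?

A: The molecule has to clear a 7.0 kcal/mol barrier in enthalpy above the reactant at its lowest located minimum at ωB97M-V/def2-TZVP//B3LYP-D3(BJ)/def2-SVP in the gas phase. The blind forecast of 28.0 kcal/mol for the barrier in enthalpy above the reactant at its lowest located minimum at ωB97M-V/def2-TZVP//B3LYP-D3(BJ)/def2-SVP in the gas phase came out 21.0 kcal/mol too high.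

B: Which distances go with that climb?

A: The path begins with a C6-N7 distance of 1.54 Å at the reactant end of the path and arrives at a C6-N7 distance of 1.82 Å at the transition state. The forecast of 2.05 Å for C6-N7 came out 0.23 Å too long.

B: And the other end of the bridge?

A: There the path opens with an N1-C5 distance of 1.52 Å at the reactant end of the path and goes on to an N1-C5 distance of 1.79 Å at the transition state. The forecast of 1.75 Å for N1-C5 came out 0.04 Å too short, which counts as a hit. Side by side, C6-N7 at the transition state, 1.82 Å, and N1-C5, 1.79 Å, are about the same. By bond order is meant the Wiberg bond order in the IAO basis, by charge the IAO charge, at B3LYP-D3(BJ)/def2-SVP.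

B: How far have the two breaking bonds come, then?

A: The bond order of C6-N7 at the transition state, 0.57, and that of N1-C5, 0.61, are about the same. C6-N7 has made 36% of its change in bond order at the transition state, and N1-C5 has made 34% of its change in bond order. In short form, C6-N7 and N1-C5 are about equally far along at the transition state.

B: What about the bonds around them?

A: The leaving nitrogens carry an N7-N1 bond order of 2.31 at the transition state. Around the remaining ring stand a C6-N3 bond order of 1.23, a C5-C9 bond order of 1.21 and a C9-N3 bond order of 1.60.

B: And over the whole path?

A: Along the path C6-N7 and N1-C5 change together, and along the path the bonds change in one stage.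

B: Where does that leave the transition state?

A: The two breaking bonds have made 35% of their change in bond order on average at the transition state. The blind forecast that the transition state would be early holds: the transition state is early.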